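`FC(F)(F)c1cccc([S@H+:8][SiH2-:3])c1`

On the left of the arrow, sulfur S8 carries three groups: a benzene ring, the hydrogen H8 and the silicon Si3. The ring bears a trifluoromethyl group meta to sulfur, and Si3 holds two hydrogens of its own. As drawn, S8 has a formal positive charge and its neighbour Si3 a formal negative charge. The reaction reads `FC(F)(F)c1cccc([S@H+:8][SiH2-:3])c1>>FC(F)(F)c1cccc([S:8][SiH3:3])c1`. On the right, both formal charges are gone, S8 holds the ring and Si3 alone, and Si3 holds three hydrogens. H8 is the one atom that changes its partner: the S8-H8 bond breaks and the Si3-H8 bond forms. As drawn, from left to right, this step is a shift of a hydrogen from sulfur to silicon in the Lewis adduct of a silylene with a single thiol molecule, the second half of the insertion into the S-H bond, computed in the gas phase.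

How high is the saddle point between these two structures? Is that height one number, or does it depend on the level of theory applied to the same geometries? And where does a continuum solvent place it, counted from the same reactant? To fix the terms, unless the sentence names something else, read every energy as electronic energy at ωB97M-V/def2-TZVP on geometries from B3LYP-D3(BJ)/def2-SVP in the gas phase and every barrier as measured from the reactant at its lowest located minimum. For the passage of H8 from S8 to Si3, the calculation gives a 16.6 kcal/mol barrier at ωB97M-V/def2-TZVP//B3LYP-D3(BJ)/def2-SVP in the gas phase, in electronic energy, above the reactant at its lowest located minimum.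

That figure is one of four for the same saddle point. Side by side, on the geometries optimised at B3LYP-D3(BJ)/def2-SVP, the saddle point's and those of the minima on both sides, the barrier in electronic energy above the reactant at its lowest located minimum in the gas phase comes to 11.6 kcal/mol at B3LYP-D3(BJ)/def2-SVP, 13.7 kcal/mol at ωB97X-D/6-311+G(d,p), 15.1 kcal/mol at ωB97X-D/def2-TZVP and 16.6 kcal/mol at ωB97M-V/def2-TZVP. Two of these values can also be read as shifts from the level that supplied the geometries. In the first case, from B3LYP-D3(BJ)/def2-SVP to ωB97X-D/6-311+G(d,p)//B3LYP-D3(BJ)/def2-SVP the barrier, counted from the reactant at its lowest located minimum, rises by 2.1 kcal/mol; both barriers are in electronic energy in the gas phase. In the second, from B3LYP-D3(BJ)/def2-SVP to ωB97X-D/def2-TZVP//B3LYP-D3(BJ)/def2-SVP the barrier, counted from the reactant at its lowest located minimum, rises by 3.5 kcal/mol; both barriers are in electronic energy in the gas phase.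

The remaining question concerns the medium, and here two continuum models are applied to each of two solvents. Taking the first solvent, at B3LYP-D3(BJ)/def2-SVP, in electronic energy, a conductor-like polarizable continuum model of acetonitrile in place of the gas phase raises the barrier, counted from the reactant at its lowest located minimum, by 4.1 kcal/mol, while at B3LYP-D3(BJ)/def2-SVP, in electronic energy, the SMD (solvation model based on density) continuum model of acetonitrile in place of the gas phase raises the barrier, counted from the reactant at its lowest located minimum, by 3.3 kcal/mol. Taking the second solvent, at B3LYP-D3(BJ)/def2-SVP, in electronic energy, a conductor-like polarizable continuum model of toluene in place of the gas phase raises the barrier, counted from the reactant at its lowest located minimum, by 2.2 kcal/mol, while at B3LYP-D3(BJ)/def2-SVP, in electronic energy, the SMD (solvation model based on density) continuum model of toluene in place of the gas phase raises the barrier, counted from the reactant at its lowest located minimum, by 1.3 kcal/mol.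

Where does the step lead? The step shows a -47.7 kcal/mol reaction energy at B3LYP-D3(BJ)/def2-SVP in the gas phase, in electronic energy, between the minima at the two ends of the path. The same path has a -49.1 kcal/mol reaction energy at ωB97M-V/def2-TZVP//B3LYP-D3(BJ)/def2-SVP in the gas phase, in electronic energy, between the minima at the two ends of the path.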